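`[CH2:3]=[S+:1][O-:6].CC(C)(C)C(=O)[CH:8]=[CH2:5]`

The ring to keep in mind has five atoms, C3, S1, O6, C5 and C8, and the reaction as drawn is `[CH2:3]=[S+:1][O-:6].CC(C)(C)C(=O)[CH:8]=[CH2:5]>>CC(C)(C)C(=O)[C@H:8]1[CH2:3][S:1][O:6][CH2:5]1`. As drawn, from left to right, this step is a 1,3-dipolar cycloaddition of a sulfine (a thiocarbonyl oxide) to an alkene. Reading the left side: S1 carries the formal plus charge, O6 carries the formal minus charge, and C3 is the methylene end, double-bonded to S1. In the other molecule, C5 is the terminal methylene of the alkene and C8 is its inner carbon, which bears the carbonyl group with the tert-butyl group on it. Reading the right side: two bonds form, C3-C8 and O6-C5. C3-S1 drops to a single bond. C8-C5 drops to a single bond too. The formal charges are gone, and the product ring runs C8, C3, S1, O6, C5 and back to C8. The saddle point in these notes is exo, with the ketone carbonyl group s-cis to the reacting C8-C5 double bond.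

How high is that saddle point? How many numbers can honestly be called its barrier? What happens to the number when the structures stay put and the level of theory changes? What happens when a continuum solvent goes around them?

Start with the reference number. For these notes, what follows is electronic energy at ωB97M-V/def2-TZVP on geometries from B3LYP-D3(BJ)/def2-SVP in the gas phase wherever nothing else is named, with each barrier counted from the separated molecules. The saddle point has a barrier of 17.0 kcal/mol in electronic energy above the separated molecules at ωB97M-V/def2-TZVP//B3LYP-D3(BJ)/def2-SVP in the gas phase.

Now keep the structures and swap the level: with the saddle point and the minima on both sides kept as optimised at B3LYP-D3(BJ)/def2-SVP, the barrier in electronic energy above the separated molecules in the gas phase comes to 6.1 kcal/mol at B3LYP-D3(BJ)/def2-SVP, 8.9 kcal/mol at M06-2X/6-31G(d), 13.5 kcal/mol at ωB97X-D/6-311+G(d,p), 11.3 kcal/mol at ωB97X-D/def2-SVP and 17.0 kcal/mol at ωB97M-V/def2-TZVP. Each of these can also be written as a shift against the level that produced the geometries. One at a time, set against B3LYP-D3(BJ)/def2-SVP, M06-2X/6-31G(d)//B3LYP-D3(BJ)/def2-SVP raises the barrier, counted from the separated molecules, by 2.7 kcal/mol, both in electronic energy in the gas phase. Next, set against B3LYP-D3(BJ)/def2-SVP, ωB97X-D/6-311+G(d,p)//B3LYP-D3(BJ)/def2-SVP raises the barrier, counted from the separated molecules, by 7.3 kcal/mol, both in electronic energy in the gas phase. And set against B3LYP-D3(BJ)/def2-SVP, ωB97X-D/def2-SVP//B3LYP-D3(BJ)/def2-SVP raises the barrier, counted from the separated molecules, by 5.2 kcal/mol, both in electronic energy in the gas phase.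

Last, the continuum solvents: two models for each of two solvents. Starting with one solvent, going from the gas phase to a conductor-like polarizable continuum model of acetonitrile at B3LYP-D3(BJ)/def2-SVP, in electronic energy, raises the barrier, counted from the separated molecules, by 2.3 kcal/mol. With the other model of that solvent, going from the gas phase to the SMD (solvation model based on density) continuum model of acetonitrile at B3LYP-D3(BJ)/def2-SVP, in electronic energy, moves the barrier, counted from the separated molecules, by 1.0 kcal/mol, which counts as about the same. Switching solvent, going from the gas phase to a conductor-like polarizable continuum model of toluene at B3LYP-D3(BJ)/def2-SVP, in electronic energy, raises the barrier, counted from the separated molecules, by 1.2 kcal/mol. And with the second model again, going from the gas phase to the SMD (solvation model based on density) continuum model of toluene at B3LYP-D3(BJ)/def2-SVP, in electronic energy, moves the barrier, counted from the separated molecules, by 0.5 kcal/mol, which counts as about the same.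

Where does the step lead? The path ends with a reaction energy in electronic energy between the minima at the two ends of the path at B3LYP-D3(BJ)/def2-SVP in the gas phase that comes to -33.9 kcal/mol. The step also has a reaction energy in electronic energy between the minima at the two ends of the path at ωB97M-V/def2-TZVP//B3LYP-D3(BJ)/def2-SVP in the gas phase that comes to -28.9 kcal/mol.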